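The forecaster in this case could see two drawn structures, the bonds that change, the level of theory, the medium and the question asked. It could see no number of the calculation, and so no length, bond order or energy. The reaction as drawn is `CC(=O)[C:1]#[N+:5][N-:8]C.CC(=O)N[C:7](C)=[CH2:6]>>CC(=O)N[C@@:7]1(C)[C:1](C(C)=O)=[N:5][N:8](C)[CH2:6]1`.

As drawn, from left to right, this step is a 1,3-dipolar cycloaddition of a nitrile imine to an alkene.

Partner A is `C[N-:8][N+:5]#[C:1]C(C)=O`, which bears C1, N5 and N8, and partner B is `[CH2:6]=[C:7](C)NC(C)=O`, which bears C6 and C7.

The drawing alone settles a good deal. In partner A, C1 carries an acetyl group and a triple bond to the positively charged N5, and the negatively charged N8 carries a methyl group. In partner B, C7 carries a methyl group and the nitrogen of an acetamido group, and it is double-bonded to the methylene carbon C6. Two bonds form, C1-C7 and N8-C6, and a ring of five atoms closes. C1-N5 drops to a double bond and C7-C6 drops to a single bond. Nothing breaks in the drawing. In the product, C7 has four neighbours that are not hydrogen: the methyl carbon, the amide nitrogen, C1 and C6.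

From these structures the forecaster built its estimate of the barrier. The forecaster reasoned that the acetyl group on C1 would lower the acceptor orbital of the dipole, and it reasoned that the acetamido group on C7 would raise the donor orbital of the alkene. It expected the two partners to be well matched, so the intrinsic barrier should stay down. The forecaster judged that the quaternary centre forming at C7 would push the barrier up somewhat.

The same reading led to its two lengths. The forecaster thought the C1-C7 contact would be the harder one to make, since C7 would carry a methyl group and an amide nitrogen while C1 would carry the acetyl group. The forecaster expected the N8-C6 contact to be easy, with C6 a bare methylene and N8 a small nitrogen. It expected N8-C6 to be the shorter of the two at the transition state, and it expected C1-C7 to trail. The forecaster pictured long forming bonds and a dipole only partly bent at that point, and it concluded that the transition state would be central.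

The calculation locates a saddle point with a single imaginary frequency of 309i cm-1. Along the path the bonds change in one stage. Two clauses describe that mode: C1-C7 makes up 71% of the stretching of the two forming bonds in the imaginary mode, and N8-C6 makes up 29% of the stretching of the two forming bonds in the imaginary mode.

Take the carbon-carbon contact. The optimised structure has C1-C7 at 2.28 Å at the transition state; the forecast of 2.32 Å for C1-C7 proved 0.04 Å too long, which counts as a hit. The contact at the nitrogen end comes in with N8-C6 at 2.46 Å. The forecast of 2.20 Å for N8-C6 proved 0.26 Å too short. The guess that N8-C6 would be the shorter of the two, with C1-C7 trailing, does not hold. The closed ring has C1-C7 at 1.53 Å at the product end of the path and N8-C6 at 1.47 Å.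

Distances are one measure of the saddle point, and electron counts are another. The charges are IAO charges and the bond orders are of Wiberg's kind, in the IAO basis, at B3LYP-D3(BJ)/def2-SVP. Across the new contacts, partner A has taken up 0.06 e of charge at the transition state, and partner B has given up 0.06 e of charge at the transition state.

How far have the bonds come at this point? The two forming bonds stand at a C1-C7 bond order of 0.26 at the transition state and an N8-C6 bond order of 0.19. The bonds already present in the partners stand at a C1-N5 bond order of 1.88, a C7-C6 bond order of 1.58 and an N8-N5 bond order of 1.55. C1-C7 has covered 27% of the way to its product bond order, and N8-C6 has covered 20% of the way to its product bond order. The two forming bonds have made 23% of their change in bond order on average, with a synchronicity of 0.85 at the transition state. On the position of the saddle point, the blind forecast that the transition state would be central does not hold: this is an early transition state.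

Energies come last. Unless something else is named, an energy here is an electronic energy at ωB97M-V/def2-TZVP on geometries from B3LYP-D3(BJ)/def2-SVP in the gas phase and a barrier is counted from the complex of the two partners. The whole step comes to a -65.8 kcal/mol reaction energy at ωB97M-V/def2-TZVP//B3LYP-D3(BJ)/def2-SVP in the gas phase, in electronic energy, between the minima at the two ends of the path. Reaching the saddle point takes a barrier of 16.9 kcal/mol at ωB97M-V/def2-TZVP//B3LYP-D3(BJ)/def2-SVP in the gas phase, in electronic energy, above the complex of the two partners. The blind forecast of 12.0 kcal/mol for the barrier in electronic energy above the complex of the two partners at ωB97M-V/def2-TZVP//B3LYP-D3(BJ)/def2-SVP in the gas phase proved 4.9 kcal/mol too low.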